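`O=c1o[cH:6][cH:7][cH:3][cH:2]1.Clc1cccc([CH:5]=[CH2:4])c1`

The bonds to make are C2-C5 and C6-C4, and the reaction as drawn is `O=c1o[cH:6][cH:7][cH:3][cH:2]1.Clc1cccc([CH:5]=[CH2:4])c1>>O=C1O[C@@H:6]2[CH:7]=[CH:3][C@H:2]1[C@@H:5](c1cccc(Cl)c1)[CH2:4]2`. As drawn, from left to right, this step is a Diels-Alder reaction of a 2-pyrone with an alkene.

On the left stands the pyrone, a six-membered ring of five carbons and one oxygen, with a carbonyl group on the carbon between the ring oxygen and C2. The other ring carbons, C2, C3, C7 and C6, each carry one hydrogen, and C6 is the one bonded to the ring oxygen. Its partner is a benzene ring with a chlorine and a vinyl group meta to each other. In that vinyl group, C5 is the carbon attached to the benzene ring and carries one hydrogen, while C4 is the methylene end with two hydrogens.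

On the right stands a single bicyclic molecule. C2-C5 forms between the carbon next to the carbonyl group and the carbon bearing the chlorophenyl group. C6-C4 forms between the carbon on the ring oxygen and the methylene end. No bond breaks outright. C5-C4 drops to a single bond, C2-C3 drops to a single bond and C7-C6 drops to a single bond, while C3-C7 rises to a double bond. The product has a six-membered ring of carbons, and C2 and C6 are its bridgeheads, also linked through the carbonyl carbon and the ring oxygen. C2, C5 and C6 are drawn with a defined configuration.

The geometries come from B3LYP-D3(BJ)/def2-SVP and stay the same at both levels; by reaction energy is meant the difference between the separate, relaxed molecules of the two sides; electronic energies in the gas phase are used throughout. This step's reaction energy is -25.2 kcal/mol at M06-2X/def2-TZVP and -29.2 kcal/mol at ωB97M-V/def2-TZVP: the reaction energy shifts by -4.0 kcal/mol. Within the class, over 317 counted steps, shifts run from -4.7 kcal/mol to -3.5 kcal/mol in eight cases of ten, with a median of -4.1 kcal/mol; among those counted, this step lies inside that span. As to a further step of the class, take 4.1 kcal/mol off its reaction energy at M06-2X/def2-TZVP to estimate the one at ωB97M-V/def2-TZVP; 0.6 kcal/mol is the margin, that span's farthest reach from its median; what the margin covers is the shift's spread among the counted steps, not the error of either level. Applied to this step, the rule turns -25.2 kcal/mol into -29.3 kcal/mol (less 4.1 kcal/mol); the calculation at ωB97M-V/def2-TZVP has -29.2 kcal/mol; the difference, 0.1 kcal/mol, is inside the margin.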